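Student: how would somebody who sees only the drawn structures size up this fragmentation, and how close would that come?

The forecaster's first thought on seeing the structures was that the four reacting atoms should close into a small ring. The forecaster pictured the step as an acyl group handed from nitrogen to oxygen. Let me put the structures down so that you can check this for yourself. The reactant is `C[C:2](=O)[N:3](C)[CH2:6][O:9]O`, and the products are `C[N:3]=[CH2:6]` and `C[C:2](=O)[O:9]O`. In the reactant, N3 carries the acyl carbon C2 and the methylene carbon C6, and C6 carries the hydroperoxy oxygen O9. Between reactant and products, C2-O9 forms, N3-C2 breaks and C6-O9 breaks. C6-N3 rises to a double bond.

Now the reasoning toward the barrier. The forecaster reasoned that a four-centre arrangement has poor orbital overlap and should be costly. It thought that two features might soften the cost. The lone pair on nitrogen could push the oxygen off the methylene carbon, in the forecaster's view. The forecaster argued that the acyl carbon could accept the oxygen in a tetrahedral-like arrangement. Against this, the forecaster judged that the amide would have to twist out of conjugation, and that separated charge should find poor support without a surrounding medium. From that balance it expected its value for the barrier.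

For the geometry, the forecaster expected the bond between the methylene carbon and the oxygen to be substantially broken, with the push from nitrogen helping the oxygen to leave. The oxygen should meanwhile be approaching the acyl carbon, the forecaster thought, while still lying beyond a normal single bond. On the look of the transition state, the forecaster reasoned that stretched breaking bonds should place it close to the product side.

The saddle point and the energies are the RGD1 data set's: electronic energies at B3LYP-D3/TZVP in the gas phase, each side as the set optimised it, each molecule on its own. The set assigned the saddle point to this reaction with a trained classifier and reports no path followed from it at a DFT level. Bond orders (Wiberg, IAO basis) and IAO charges are ours, at B3LYP-D3(BJ)/def2-SVP on the set's geometries.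

Take the geometry of the four-membered ring of reacting atoms to begin with. For the bond that forms, the optimised saddle point has a C2-O9 distance of 2.05 Å at the transition state, and the forecast of 1.90 Å for C2-O9 was 0.15 Å too short, which counts as a hit. The oxygen's old bond comes next: the same structure shows a C6-O9 distance of 2.23 Å. The forecast of 2.10 Å for C6-O9 was 0.13 Å too short, which counts as a hit. The amide bond completes the ring, with an N3-C2 distance of 1.51 Å.

Lengths say where the atoms stand; bond orders say what binds them. The analysis assigns a C2-O9 bond order of 0.28 and a C6-O9 bond order of 0.32. Beside these stand an N3-C2 bond order of 0.84 and a C6-N3 bond order of 1.54. Expressed as shares of each bond's whole change: C6-O9 stands at 66% of its change in bond order, while C2-O9 stands at 25% of its change in bond order. For the amide bond, N3-C2 stands at 28% of its change in bond order. Over the set, the three forming and breaking bonds have made 40% of their change in bond order on average. That brings us to the question of where the saddle point sits between the two sides: the blind forecast that the transition state would be late does not hold: this is an early transition state.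

Then the energies. For the step as a whole, the calculation gives a reaction energy of 17.5 kcal/mol. Seen from the imine and the peracid, there is a reverse barrier above the separate products that comes to 34.7 kcal/mol. In the forward direction the saddle point means a barrier of 52.1 kcal/mol above the reactant, and the blind forecast of 55.0 kcal/mol for the barrier was 2.9 kcal/mol too high.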